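`C[C:2](C)([C:4]#N)[C:1](=O)[NH2:9]`

Four atoms make the ring at the saddle point, C1, C2, C4 and N9, and every bond change of `C[C:2](C)([C:4]#N)[C:1](=O)[NH2:9]>>C[C:2](C)=[C:1]=O.N#[C:4][NH2:9]` lies inside it.

Start with the drawn reactant, `C[C:2](C)([C:4]#N)[C:1]([NH2:9])=O`. C2 is a quaternary carbon: it carries two methyl groups, the cyano carbon C4 and the amide carbon C1. N9 is the amide nitrogen, bonded to C1 and carrying two hydrogens. On the other side stand two molecules, `C[C:2](C)=[C:1]=O` and `N#[C:4][NH2:9]`. Going through the drawings bond by bond: N9-C4 is a new bond, C2-C4 breaks, C1-N9 breaks, and C2-C1 rises to a double bond. So N9 changes partner, from C1 to C4, and the cyano carbon parts from C2. C1 keeps its oxygen, C4 keeps the nitrogen of the cyano group, and the two methyl groups stay on C2. One molecule goes in, two come out, all in this one step.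

Now the levels. The saddle point and the minima on both sides were optimised at B3LYP-D3(BJ)/def2-SVP. The other two levels, B3LYP/def2-SVP and M06-2X/def2-TZVP, are single points on those geometries. Four things are open for this one saddle point. What does the dispersion term do to the barrier? What does the change to M06-2X/def2-TZVP do to it? How high is the barrier at each of the three levels? And what does the reaction energy come to at each?

Convention for these notes: barriers are counted from the minimum at the reactant end of the path; unless something else is named they are given in electronic energy, in the gas phase, at B3LYP-D3(BJ)/def2-SVP.

Shifts go down here ahead of the barriers themselves. Take the dispersion term: in the calculation, at B3LYP-D3(BJ)/def2-SVP, in electronic energy, the D3(BJ) dispersion term moves the barrier, counted from the minimum at the reactant end of the path, by 0.2 kcal/mol, which counts as about the same. As computed for the other single point, in electronic energy in the gas phase, the change from B3LYP-D3(BJ)/def2-SVP to M06-2X/def2-TZVP//B3LYP-D3(BJ)/def2-SVP raises the barrier, counted from the minimum at the reactant end of the path, by 4.5 kcal/mol.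

Now the heights themselves, in the same order of levels, starting from the geometry's own. In the calculation, the barrier in electronic energy above the minimum at the reactant end of the path in the gas phase, always with the saddle point and the minima on both sides as optimised at B3LYP-D3(BJ)/def2-SVP, comes to 88.3 kcal/mol at B3LYP-D3(BJ)/def2-SVP, 88.5 kcal/mol at B3LYP/def2-SVP and 92.8 kcal/mol at M06-2X/def2-TZVP.

Last open item: the two ends of the path, the reactant against the pair of products. The calculation gives a reaction energy of 40.6 kcal/mol in electronic energy between the minima at the two ends of the path at B3LYP-D3(BJ)/def2-SVP in the gas phase. The first single point comes with a reaction energy of 38.7 kcal/mol in electronic energy between the minima at the two ends of the path at B3LYP/def2-SVP//B3LYP-D3(BJ)/def2-SVP in the gas phase. The other single point has a reaction energy of 41.4 kcal/mol in electronic energy between the minima at the two ends of the path at M06-2X/def2-TZVP//B3LYP-D3(BJ)/def2-SVP in the gas phase.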